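Which bonds change in `C[SiH:7](C)[CH2:5]/[CH:6]=[CH:8]/c1cccc(C#N)c1>>C[SiH:7](C)[C@@H:8](c1cccc(C#N)c1)[CH:6]=[CH2:5]`, how high is its barrier, and how much room do I leave on a next step of this class?

Let us begin with the bonds: Si7-C8 has to be made, and Si7-C5 has to be broken. The step drawn here, read from left to right, is a 1,3-silyl shift of an allylsilane.

Take the reactant atom by atom. Si7 is a silicon atom that bears two methyl groups and one hydrogen, and its fourth bond goes to C5, a methylene carbon. C5 is joined to C6, and C6 is joined to C8 by the double bond of the chain. C6 and C8 each carry one hydrogen. C8 also carries a benzene ring, and that ring has a cyano group at the meta position, counted from the ring carbon bonded to C8. The double bond is drawn trans, with C5 and the benzene ring on opposite sides of it.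

Now read across the arrow. On the left, the silicon is bonded to one end of the three-carbon chain C5, C6, C8; on the right, it is bonded to the other end. In the same step, C5-C6 rises to a double bond and C6-C8 drops to a single bond. The two methyl groups and the hydrogen stay on Si7. The benzene ring stays on C8, and its cyano group stays in place on the ring.

What is new in the product is the silicon bond at C8, which now bears hydrogen, the benzene ring, Si7 and C6. These are four different groups, and C8 is a stereocentre, drawn as one enantiomer. C5 is now a terminal methylene carbon, double-bonded to C6 in a vinyl group.

Barriers from the reactant at its lowest located minimum, in electronic energy, in the gas phase, on geometries optimised at B3LYP-D3(BJ)/def2-SVP. Between B3LYP-D3(BJ)/def2-SVP and ωB97M-V/def2-TZVP this step's barrier moves by -0.2 kcal/mol: from 47.2 kcal/mol to 47.0 kcal/mol. Its class, 34 steps computed alike, has a median of -1.7 kcal/mol for that change, with eight of ten from -2.7 kcal/mol to -0.1 kcal/mol: this step lies inside that span. What to allow for on a next step of this class computed alike: 1.6 kcal/mol around the barrier at B3LYP-D3(BJ)/def2-SVP with the class's median added, as in eight of ten or more of these steps. Held against this step: the sum, 45.5 kcal/mol, lies 1.5 kcal/mol from the barrier at ωB97M-V/def2-TZVP, 47.0 kcal/mol: inside the allowance.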